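Student: When this four-membered ring comes apart into two molecules, what happens to the two ring bonds along the way?

Tutor: Let us stand at the reactant end of the path, with every bond still as drawn. The reactant is `C[CH:7]1[NH:2][C:4](=O)[CH:8]1O`. Its ring has four atoms: C7, N2, C4 and C8. C7 carries a methyl group, C8 carries a hydroxyl group, C4 is the carbonyl carbon, and N2 bears a hydrogen. The products are `C/[CH:7]=[CH:8]/O` and `O=[C:4]=[NH:2]`. Compare the drawings. C7 and C8 stay joined and end up in one product; N2 and C4 stay joined and end up in the other. So two opposite ring bonds have to go: C8-C4 breaks, and C7-N2 breaks. The two bonds that remain change as well: C8-C7 rises to a double bond, and N2-C4 rises to a double bond. The reacting atoms are the four ring atoms themselves.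

That leaves open questions which the drawings alone cannot settle. Do the two breaking bonds go in one motion or one after the other? Where on the path does the energy reach its top? And how high is that top?

Two conventions are needed for what comes next. On the energies, barriers are counted from the minimum at the reactant end of the path; unless something else is named they are given in electronic energy, in the gas phase, at B3LYP-D3(BJ)/def2-SVP. On the bonds, the bond orders are of Wiberg's kind, in the IAO basis and the charges are IAO charges.

Now we walk along the path. At our opening stop, look at the lengths of the two ring bonds that must open, and set their bond orders side by side. In the calculation, 24% into the stretch of the path in which the bonds change, the electronic energy at B3LYP-D3(BJ)/def2-SVP in the gas phase stands at 34.2 kcal/mol above the minimum at the reactant end of the path; C8-C4 is 1.56 Å long (bond order 0.86), C7-N2 is 2.03 Å long (0.63).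

What is worth watching next? Keep your eye on the same pair of bonds, and find the top of the energy profile. According to the calculation, the transition state lies at 51% of the stretch of the path in which the bonds change. The height of that point is the answer to your question about the cost. For the path itself the calculation gives a 45.1 kcal/mol barrier in electronic energy above the minimum at the reactant end of the path at B3LYP-D3(BJ)/def2-SVP in the gas phase. Energies on the same geometries with the second method give a 48.3 kcal/mol barrier in electronic energy above the minimum at the reactant end of the path at ωB97M-V/def2-TZVP//B3LYP-D3(BJ)/def2-SVP in the gas phase.

Beyond the top, look once again at the carbonyl carbon and its link to C8, and at what remains between C7 and the nitrogen. In the calculation, 74% into the stretch of the path in which the bonds change, the electronic energy at B3LYP-D3(BJ)/def2-SVP in the gas phase stands at 36.9 kcal/mol above the minimum at the reactant end of the path; C8-C4 is 2.00 Å long (bond order 0.28), C7-N2 is 2.52 Å long (0.02).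

You can now read the two stops against each other yourself, bond by bond. One question is still open, that of the sequence. According to the calculation, along the path C7-N2 changes before C8-C4.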